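The fluoro member as drawn: `F[C:3]([CH:5]=[CH2:7])=[CH2:1].CNC(=O)[CH:9]=[CH2:2]>>CNC(=O)[C@H:9]1[CH2:7][CH:5]=[C:3](F)[CH2:1][CH2:2]1`. The diene `[CH2:7]=[CH:5][C:3](=[CH2:1])F` carries fluorine on C3, and the partner `[CH2:2]=[CH:9]C(=O)NC` carries its amide group on C9. The bromo member starts from `[CH2:7]=[CH:5][C:3](=[CH2:1])Br`, with bromine on C3, and the same amide partner. Nothing else differs between the two drawings.

Two bonds form, C1-C2 and C7-C9, and a six-membered ring closes. C3 takes part in neither new bond. It sits right next to C1, one end of the diene, while C7 lies further off, beyond C5. C1-C3, C5-C7 and C2-C9 drop to single bonds, C5-C3 rises to a double bond, and the halogen stays on that ring carbon.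

The forecaster reasoned that fluorine would pull strongly on the diene and weaken its donating power toward the amide partner. Bromine was thought to pull less and to be more polarizable. The forecaster judged that the size of bromine would cost little at C3. The forecaster concluded that the bromo diene would have the lower barrier, and it also guessed at the size of that gap.

Unless something else is named, an energy here is an electronic energy at ωB97M-V/def2-TZVP on geometries from B3LYP-D3(BJ)/def2-SVP in the gas phase, and a barrier is counted from the separated molecules. The blind forecast that the bromo member would have the lower barrier holds: the barrier in electronic energy above the separated molecules at ωB97M-V/def2-TZVP//B3LYP-D3(BJ)/def2-SVP in the gas phase for the bromo member, 16.3 kcal/mol, is lower than that for the fluoro member, 17.9 kcal/mol. As for the size of the gap, the blind forecast of 1.3 kcal/mol for the gap by which the bromo member would lie below the other, both barriers taken in electronic energy above the separated molecules at ωB97M-V/def2-TZVP//B3LYP-D3(BJ)/def2-SVP in the gas phase, came out 0.3 kcal/mol too small, which counts as a hit. With bromine in place of fluorine on C3, the barrier in electronic energy above the separated molecules at ωB97M-V/def2-TZVP//B3LYP-D3(BJ)/def2-SVP in the gas phase of the bromo member lies 1.6 kcal/mol below that of the fluoro member.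

Now to the two transition states, and to the new bond at C1, the carbon beside the halogen-bearing C3. By bond order is meant the Wiberg bond order in the IAO basis, at B3LYP-D3(BJ)/def2-SVP. C1-C2 at the transition state of the fluoro member, 2.10 Å, is shorter than C7-C9, 2.44 Å. For the other member, C7-C9 at the transition state of the bromo member, 2.45 Å, is longer than C1-C2, 2.10 Å. Reading the two new bonds by their progress, at the transition state of the fluoro member, C1-C2 is further along than C7-C9. Likewise, C1-C2 is further along than C7-C9 at the transition state of the bromo member. Setting the members side by side, the two members are about the same in the C7-C9 distance, the C1-C2 distance, the share of its change in bond order that C7-C9 has made and the share of its change in bond order that C1-C2 has made, all at the transition state. As for the position on the path, the transition state is early in both members.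

At the far end of the step, where the ring stands finished, the reaction energy in electronic energy between the separate, relaxed molecules of the two sides at ωB97M-V/def2-TZVP//B3LYP-D3(BJ)/def2-SVP in the gas phase for the fluoro member, -47.3 kcal/mol, is higher than that for the bromo member, -48.7 kcal/mol. A final look goes to the method used for the geometries: the barrier in electronic energy above the separated molecules at B3LYP-D3(BJ)/def2-SVP in the gas phase for the fluoro member, 11.4 kcal/mol, is higher than that for the bromo member, 9.7 kcal/mol.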